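Put yourself where the forecaster stood. It saw the structures, the bonds that change, the level, the medium and the question asked; it saw no number of the calculation. So what is on the table? Here is the reaction: `C[S:9]Cc1ccoc1.C1CC1[CH2:4][Cl:3]>>C[S@@+:9](Cc1ccoc1)[CH2:4]C1CC1.[Cl-:3]`. The step drawn here, read from left to right, is a bimolecular alkylation of a sulfide by an alkyl halide to a sulfonium salt. To keep the two molecules apart, partner A is `C[S:9]Cc1ccoc1`, which bears S9, and partner B is `[Cl:3][CH2:4]C1CC1`, which bears Cl3 and C4. Partner A has a five-membered ring with one oxygen in it. Partner B has a three-membered carbon ring. S9 bears a methyl group and a methylene link to the ring of its molecule, and C4 is a methylene carbon joined to Cl3 and to the ring of its own molecule. S9-C4 forms and C4-Cl3 breaks, so the right-hand side shows a sulfur with three carbon neighbours and a plus charge, next to a free chloride.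

What would you make of that with no computer at hand? The forecaster reasoned that the sulfur would be a moderately good nucleophile, soft and polarizable. It reasoned that the substituent on sulfur would neither boost nor cripple that nucleophile. The forecaster thought the three-membered ring would stand little in the way of an approach to the back of C4. Chloride was thought to be a fair leaving group. The forecaster expected the alkyl substitution at C4 to add to the barrier, and it reasoned that bringing two molecules together would add an entropic penalty to the free energy. The forecaster concluded with one figure for that barrier. It expected the carbon-chlorine bond to be noticeably stretched at the transition state and the new sulfur-carbon bond to be still stretched beyond its final value, and it guessed a length for each. The forecaster pictured both bonds partly changed to a similar degree, and it concluded that the transition state would be central.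

Now to the calculation, and to the bond that breaks. The computed path has C4-Cl3 measuring 1.85 Å at the reactant end of the path, and then C4-Cl3 measuring 2.52 Å at the transition state. The forecast of 2.40 Å for C4-Cl3 is 0.12 Å shorter than the calculated value and counts as a hit.

What about the bond that forms? Here the optimised structures show S9-C4 measuring 1.84 Å at the product end of the path alongside S9-C4 measuring 2.64 Å at the transition state. The forecast of 2.50 Å for S9-C4 is 0.14 Å shorter than the calculated value and counts as a hit.

How far have the two bonds come? You need one convention for that: by bond order is meant the Wiberg bond order in the IAO basis, by charge the IAO charge, at B3LYP-D3(BJ)/ma-def2-SVP (with p functions on hydrogen). The transition state shows a bond order of 0.29 for S9-C4 at the transition state and a bond order of 0.34 for C4-Cl3. S9-C4 has covered 30% of the way to its product bond order, and C4-Cl3 has covered 65% of the way to its product bond order. The two forming and breaking bonds have made 48% of their change in bond order on average. The blind forecast that the transition state would be central holds: this is a central transition state. At the transition state, C4-Cl3 is further along than S9-C4. The two bonds have thus changed less evenly than the forecaster pictured. And how many stages does the path have? The path runs in one stage.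

Charges come next, each atom at the reactant end beside the same atom at the transition state. On the chlorine you read -0.20 e on Cl3 at the reactant end of the path and -0.74 e on Cl3 at the transition state. On the sulfur you read 0.03 e on S9 at the reactant end of the path and 0.20 e on S9 at the transition state. On the carbon you read -0.19 e on C4 at the reactant end of the path and -0.08 e on C4 at the transition state. What does that come to for each molecule as a whole? Partner A has given up 0.23 e of charge at the transition state, and partner B has taken up 0.23 e of charge at the transition state. Which pairing of frontier orbitals do the two molecules offer? The gap from the HOMO of partner A to the LUMO of partner B at B3LYP-D3(BJ)/ma-def2-SVP (with p functions on hydrogen), 6.3 eV, is smaller than the gap from the HOMO of partner B to the LUMO of partner A at B3LYP-D3(BJ)/ma-def2-SVP (with p functions on hydrogen), 7.7 eV.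

Now for the energies. Barriers are counted from the separated molecules; unless something else is named they are given in free energy (harmonic, 1 atm), in a conductor-like polarizable continuum model of acetonitrile, at ωB97M-V/def2-TZVP//B3LYP-D3(BJ)/ma-def2-SVP (with p functions on hydrogen); the geometries were optimised in that medium too. Look at what each partner pays at the transition state. The 0.1 kcal/mol of electronic energy to distort partner A, the 19.3 kcal/mol of electronic energy to distort partner B and the electronic interaction energy of -9.4 kcal/mol between them add up to the barrier of 10.0 kcal/mol in electronic energy above the separated molecules at B3LYP-D3(BJ)/ma-def2-SVP (with p functions on hydrogen) in a conductor-like polarizable continuum model of acetonitrile. How do the two sides of the drawn step compare? Between them stands a reaction energy of 5.4 kcal/mol in free energy (harmonic, 1 atm) between the separate, relaxed molecules of the two sides at ωB97M-V/def2-TZVP//B3LYP-D3(BJ)/ma-def2-SVP (with p functions on hydrogen) in a conductor-like polarizable continuum model of acetonitrile. And how high is the climb? The calculation gives a 30.7 kcal/mol barrier in free energy (harmonic, 1 atm) above the separated molecules at ωB97M-V/def2-TZVP//B3LYP-D3(BJ)/ma-def2-SVP (with p functions on hydrogen) in a conductor-like polarizable continuum model of acetonitrile. The blind forecast of 27.0 kcal/mol for the barrier in free energy (harmonic, 1 atm) above the separated molecules at ωB97M-V/def2-TZVP//B3LYP-D3(BJ)/ma-def2-SVP (with p functions on hydrogen) in a conductor-like polarizable continuum model of acetonitrile lies 3.7 kcal/mol under the calculated value.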